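Which bonds change in `CCC/[CH:6]=[CH:9]/[CH2:2][O:7][C:3](N(C)C)=[S:1]>>CCC[C@@H:6]([CH:9]=[CH2:2])[S:1][C:3](N(C)C)=[O:7]`, and what does the calculation make of this step?

S1-C6 has to be made and O7-C2 has to be broken. As drawn, from left to right, this step is a [3,3] rearrangement of an O-allylic thiono compound to the S-allylic thiolo compound, drawn as one step. The reactant contains an open chain of six atoms in the order S1, C3, O7, C2, C9, C6, and the two ends of that chain are the atoms of the new bond. C3 carries a dimethylamino group, a double bond to S1 and a single bond to O7. C2 is a methylene carbon. C9 and C6 share a double bond, drawn trans, each with one hydrogen, and C6 also bears a propyl chain.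

In the product, C3-O7 rises to a double bond and S1-C3 drops to a single bond. C2-C9 rises to a double bond and C9-C6 drops to a single bond. C2 is now the methylene end of a vinyl group on C6. C6 bears S1, that vinyl group, the propyl chain and one hydrogen; it is a stereocentre, drawn as one configuration.

One set of geometries, optimised at B3LYP-D3(BJ)/def2-SVP, serves both levels; reaction energies are differences between the reactant and the product, each at its lowest located minimum; the energies are electronic, in the gas phase. This step's reaction energy reads -10.1 kcal/mol at B3LYP-D3(BJ)/def2-SVP and -12.5 kcal/mol at B3LYP-D3(BJ)/def2-TZVP; that is a shift of -2.4 kcal/mol. For this class (367 counted steps), the median shift is -2.3 kcal/mol and eight of ten fall between -2.7 kcal/mol and -1.8 kcal/mol; this step, one of those counted, lies inside that span. With a further step of this class in hand, its reaction energy at B3LYP-D3(BJ)/def2-SVP less 2.3 kcal/mol stands for the one at B3LYP-D3(BJ)/def2-TZVP, give or take 0.5 kcal/mol (how far that span reaches from its median); such a margin covers the move from one level to the other and says nothing of the error left at the second. For this step the rule yields -10.1 kcal/mol less 2.3 kcal/mol, that is -12.4 kcal/mol; the calculation at B3LYP-D3(BJ)/def2-TZVP has -12.5 kcal/mol; the two values lie 0.1 kcal/mol apart, inside the margin; without the median shift the two values lie 2.4 kcal/mol apart.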